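`COC(=O)[C@]1(SC)C[C@@:4]2(C)[N:7]=[N:2][C@@H:3]1[N:9]=[N:1]2>>COC(=O)[C@]1(SC)C[C:4](C)=[N:7][N:2]=[CH:3]1.[N:9]#[N:1]`

`CC[C@@]1(C(=O)OC)C[C@@:4]2(C)[N:7]=[N:2][C@@H:3]1[N:9]=[N:1]2>>CC[C@@]1(C(=O)OC)C[C:4](C)=[N:7][N:2]=[CH:3]1.[N:9]#[N:1]`

Taken from left to right as drawn, each of the two reactions is a retro-Diels-Alder loss of dinitrogen from the bridged adduct of an azine and an alkene or allene.

In the methylthio member and the ethyl member alike, the left-hand side is one bridged molecule with the same skeleton. The bridgehead atoms C4 and C3 are linked by three bridges of two atoms each: N7 and N2, doubly bonded to each other; N1 and N9, also doubly bonded to each other; and a carbon bridge made of a methylene and a quaternary carbon. C4 carries a methyl group and C3 a hydrogen. The right-hand side of each reaction holds two molecules: a monocyclic six-membered ring with two adjacent nitrogen atoms, and dinitrogen, formed from N9 and N1.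

In both reactions, C4-N1 breaks and N9-C3 breaks. The right-hand side has no bond between atoms that are unbonded on the left-hand side; its new bonds are changes of order. C4-N7 rises to a double bond, C3-N2 rises to a double bond, N2-N7 drops to a single bond, and N1-N9 rises to a triple bond.

The one group changed stands on the quaternary carbon, which also bears the ester group: a methylthio group in the methylthio member, an ethyl group in the ethyl member. On each side of the reaction, that carbon is bonded directly to C3 and is separated from C4 by the methylene. The changed group therefore sits next to C3 and further off from C4.

What is compared throughout is the reaction energy at B3LYP-D3(BJ)/def2-SVP in the gas phase; lower means more negative or less positive, and a lower member is named only where the two differ by more than 1.0 kcal/mol; the structures of reactants and products were optimised once, at B3LYP-D3(BJ)/def2-SVP, and their harmonic frequencies come from that level too; right-hand side less left-hand side, taken between the separate, relaxed molecules of the two sides: that is either member's reaction energy; a molecule's zero-point-corrected energy takes in, beside the electronic energy, the energy that its harmonic vibrations keep at absolute zero.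

The methylthio member's reaction energy in electronic energy amounts to -35.3 kcal/mol, the ethyl member's to -32.9 kcal/mol: the methylthio member is lower in reaction energy by 2.4 kcal/mol.

Taken in the zero-point-corrected energy, the reaction energy is -39.2 kcal/mol in the methylthio member's case and -36.9 kcal/mol in the ethyl member's; the difference comes to 2.3 kcal/mol, and the lower value belongs to the methylthio member.

The ethyl member's reaction energy less the methylthio member's equals the energy of an exchange on paper, in which the ethyl member's reaction runs forwards and the methylthio member's backwards.

Between electronic energy and the zero-point-corrected energy the shifts in reaction energy are -3.9 kcal/mol for the methylthio member, -4.0 kcal/mol for the ethyl member; the difference was +2.4 kcal/mol and becomes +2.3 kcal/mol: a change of 0.1 kcal/mol.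

From 385 reactions of this class 416 pairs were formed and counted: this change of the kind of energy shifts a reaction energy by 4.1 kcal/mol and the difference within a pair by 0.1 kcal/mol, median sizes; in eight pairs out of ten the difference changes by at most 0.2 kcal/mol; for the 191 pairs that can be ranked in electronic energy, the ranking in the zero-point-corrected energy is the same in 183, reversed in none and too close to call in 8; this pair was itself counted for the class.

Looking ahead to the next pair of this class, the difference in the zero-point-corrected energy can be put equal to the one in electronic energy, a rule that is off by 0.2 kcal/mol or less eight times out of ten; in 183 of the 191 ranked pairs the lower member stays the same; one reaction energy alone shifts by 4.1 kcal/mol in the median, at least double the 0.1 kcal/mol of a difference; agreement between the two settings is counted; the accuracy of the harmonic treatment is a separate matter.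

For this pair the rule is off by 0.1 kcal/mol, a miss within the 0.2 kcal/mol that covers eight pairs in ten; and the methylthio member keeps the lower reaction energy from electronic energy to the zero-point-corrected energy.

How often such an estimate holds was counted on some computed cases of the class; for further cases it may hold less often.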